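The bonds to be made and broken can be read off the labels of `COCN1[CH2:9][CH:6]=[CH:2][CH2:1]1>>COCn1[cH:9][cH:6][cH:2][cH:1]1.[H][H]`: H9-H1 has to be made, and H9-C9 and C1-H1 have to be broken. The step drawn here, read from left to right, is a loss of dihydrogen from a five-membered ring (a 1,4-elimination across the ring).

The reactant, `COCN1[CH2:9][CH:6]=[CH:2][CH2:1]1`, is a five-membered ring of one nitrogen and four carbons. Reading round from the nitrogen, the ring atoms are C9, C6, C2 and C1, and C1 is bonded back to the nitrogen. C9 and C1 are the two ring carbons attached to nitrogen, and each is a methylene carbon with two hydrogens. On C9 one of these is H9; on C1 one of these is H1. The other hydrogen on each of these carbons stays in place. C6 and C2 each bear one hydrogen and share the one double bond of the ring. The nitrogen bears a methoxymethyl group, a methylene carbon joined to an oxygen with a methyl on it. No atom of that side chain carries a label, and none of its bonds changes.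

H9 and H1 start on two different carbons, and those two carbons are not bonded to each other: the nitrogen lies between them on one side of the ring, C6 and C2 on the other. Three carbon-carbon bonds of the ring change as well: C6-C2 drops to a single bond, C9-C6 rises to a double bond, and C2-C1 rises to a double bond. The product `COCn1cccc1` is a pyrrole, with one hydrogen on each of its four ring carbons and the methoxymethyl group still on nitrogen; beside it stands dihydrogen, `[H][H]`.

Both barriers count from the reactant at its lowest located minimum, at B3LYP-D3(BJ)/def2-SVP in the gas phase, with geometries and harmonic frequencies of that level; in this class one molecule passes through the saddle point. The energy that vibrations keep at absolute zero, the zero-point energy, differs between starting point and saddle point: that difference is added. In electronic energy 47.8 kcal/mol, with zero-point energy 43.2 kcal/mol: this reaction's correction comes to -4.6 kcal/mol. Over 159 counted reactions of the class: a median of -4.6 kcal/mol, -5.1 kcal/mol to -4.5 kcal/mol for four in five. Taking 4.6 kcal/mol off the electronic barrier of each of these reactions gave the one with zero-point energy to within 0.5 kcal/mol in at least four cases in five: the margin to keep. 47.8 kcal/mol less 4.6 kcal/mol leaves 43.2 kcal/mol; computed: 43.2 kcal/mol; the gap, 0.0 kcal/mol, lies inside the margin.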